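An acetyl group on one reacting carbon, an ethyl group and a methyl ester on the two carbons of the triple bond in the other molecule: that much comes straight off the drawing, `CC(=O)[C:7]#[N+:6][O-:8].CC[C:9]#[C:3]C(=O)OC>>CC[c:9]1[c:7](C(C)=O)[n:6][o:8][c:3]1C(=O)OC`. The step drawn here, read from left to right, is a 1,3-dipolar cycloaddition of a nitrile oxide to an alkyne.

Notes for later, one molecule at a time. The nitrile oxide `CC(=O)[C:7]#[N+:6][O-:8]` has its reacting atoms in a chain of three: C7, N6, O8. C7 carries the acetyl group through that group's carbonyl carbon and is joined to N6 by a triple bond. N6 has the formal positive charge, O8 the formal negative charge, and N6-O8 is drawn as a single bond. The alkyne `CC[C:9]#[C:3]C(=O)OC` is internal: its triple bond is C9-C3, with the ethyl group on C9 and the methyl ester on C3. C3 and C7 each have a carbonyl carbon as neighbour, and C9 has the methylene carbon of the ethyl group. No reacting atom bears a hydrogen.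

Now the pairing, as drawn. The two ends of the chain meet the two alkyne carbons: C7 bonds to C9, the carbon with the ethyl group, and O8 bonds to C3, the carbon with the ester. Two bonds form in the same step, C7-C9 and O8-C3. C7-N6 drops from a triple bond to a double bond, and C9-C3 drops from a triple bond to a double bond. N6-O8 is drawn as a single bond on both sides. At the saddle point the reacting atoms form a ring of five atoms.

The new ring of `CC[c:9]1[c:7](C(C)=O)[n:6][o:8][c:3]1C(=O)OC` has five atoms, with nitrogen and oxygen side by side. In it C7 bears the acetyl group, C9 the ethyl group and C3 the ester, and the formal charges are gone.

In this class two molecules meet at the saddle point; level, geometries and harmonic frequencies: B3LYP-D3(BJ)/def2-SVP; ideal gases, 298.15 K, 1 atm each; barriers count from the separated molecules. Added here are the changes in zero-point energy and thermal enthalpy and the entropy term, which is minus the temperature times the change in entropy. A correction of +14.4 kcal/mol leads from 8.1 kcal/mol in electronic energy to 22.5 kcal/mol in free energy. The entropy term alone comes to +14.1 kcal/mol: at the saddle point two molecules move as one unit, and free motion has turned into vibration. 118 reactions of the class are counted: their median correction is +13.4 kcal/mol, and four of five run from +11.8 kcal/mol to +15.2 kcal/mol; here it lies inside that range. What to try on a further reaction of the class: add 13.4 kcal/mol, allow a margin of 1.8 kcal/mol; at least four cases in five stayed inside that. Here: 8.1 kcal/mol plus 13.4 kcal/mol makes 21.5 kcal/mol, against 22.5 kcal/mol computed: 1.0 kcal/mol apart, inside the margin.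

How often such an estimate holds was counted on some computed cases of the class; for further cases it may hold less often.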